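A: The forecaster could not see a single number of the calculation. It saw the structures, the bonds that change, the level, the medium and what was asked.

B: Then start with the step itself.

A: As drawn, it is `c1coc(C/[C:1](=[O+:4]/[O-:5])[CH2:7]c2ncco2)n1>>c1coc(C/[C:1]([O:4][OH:5])=[CH:7]\c2ncco2)n1`. As drawn, from left to right, this step is a 1,4-shift of a hydrogen from the syn alkyl group of a carbonyl oxide to its end oxygen.

B: What can anyone read off that drawing?

A: C1 is the central carbon of the carbonyl oxide. O4 is bound to it and O5 stands at the end of the chain, with a formal positive charge on O4 and a formal negative charge on O5. C1 also bears two methylene arms, each ending in an oxazole ring. One of these arms holds C7, which carries H7. H7-C7 breaks and H7-O5 forms. C7-C1 rises to a double bond, and C1-O4 drops to a single bond. The product is a hydroperoxide with O5 capped by H7.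

B: What did the forecaster make of the barrier?

A: The forecaster reasoned that the oxazole ring on C7 would make H7 more acidic. It also thought the ring would stabilise the developing double bond by conjugation. Both effects should lower the transition state relative to a plain alkyl case. So the forecaster expected a barrier under that of a simple dialkyl case.

B: And the look of the transition state?

A: The forecaster reasoned that a neutral, conjugated product would make the step exothermic. That should keep the transition state near the middle of the path. H7 was expected to stand roughly midway between C7 and O5. The forecaster expected a stretched H7-C7 and an H7-O5 somewhat longer than a normal hydroxyl bond. It expected H7-C7 to be slightly longer than H7-O5.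

B: Now the energies. How high is the climb?

A: Unless something else is named, an energy here is an electronic energy at ωB97M-V/def2-TZVP on geometries from B3LYP-D3(BJ)/def2-SVP in the gas phase, and a barrier is counted from the minimum at the reactant end of the path. The calculation gives a barrier in electronic energy above the minimum at the reactant end of the path at ωB97M-V/def2-TZVP//B3LYP-D3(BJ)/def2-SVP in the gas phase that comes to 13.6 kcal/mol. The blind forecast of 15.0 kcal/mol for the barrier in electronic energy above the minimum at the reactant end of the path at ωB97M-V/def2-TZVP//B3LYP-D3(BJ)/def2-SVP in the gas phase came out 1.4 kcal/mol too high, which counts as a hit.

B: And the balance between the two ends?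

A: For the whole step the calculation reports a -20.3 kcal/mol reaction energy in electronic energy between the minima at the two ends of the path at ωB97M-V/def2-TZVP//B3LYP-D3(BJ)/def2-SVP in the gas phase.

B: Take the bond that breaks. Where does H7 stand relative to C7?

A: The path opens with an H7-C7 distance of 1.11 Å at the reactant end of the path and arrives at an H7-C7 distance of 1.33 Å at the transition state. The forecast of 1.33 Å for H7-C7 came out exactly right, which counts as a hit.

B: And on the oxygen side?

A: The optimised saddle structure has an H7-O5 distance of 1.38 Å. The forecast of 1.26 Å for H7-O5 came out 0.12 Å too short. The path closes on an H7-O5 distance of 0.97 Å at the product end of the path.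

B: What do the electrons say at the saddle point?

A: Bond orders are Wiberg bond orders in the IAO basis and charges are IAO charges, at B3LYP-D3(BJ)/def2-SVP. The two bonds to H7 appear as H7-O5 with a bond order of 0.36 at the transition state and H7-C7 with a bond order of 0.50. The heavy-atom backbone has C7-C1 with a bond order of 1.24 and C1-O4 with a bond order of 1.36.

B: And the charges along the way?

A: The migrating hydrogen carries 0.19 e on H7 at the reactant end of the path and 0.25 e on H7 at the transition state. The carbon it comes from holds -0.30 e on C7 at the reactant end of the path and -0.36 e on C7 at the transition state. The end oxygen holds -0.45 e on O5 at the reactant end of the path and -0.39 e on O5 at the transition state.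

B: Where on the path, then, does the saddle point lie?

A: H7-O5 stands at 40% of its change in bond order, and H7-C7 stands at 43% of its change in bond order. On average the two forming and breaking bonds stand at 42% of their change in bond order. The blind forecast that the transition state would be central holds: the saddle point is central.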